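`CO[C:9]1=[CH:1][CH:4]=[CH:7]C1.O=C[C:6](Cl)=[CH2:5]`

The bonds change within a ring of six atoms at the transition state: C9, C1, C4 and C7 of the diene `CO[C:9]1=[CH:1][CH:4]=[CH:7]C1`, and C5 and C6 of its partner `[CH2:5]=[C:6](Cl)C=O`. Read from the drawn structures, C9-C6 forms and C7-C5 forms. C1-C4 rises to a double bond. C9-C1 drops to a single bond, C4-C7 drops to a single bond, and C6-C5 drops to a single bond. C9 bears the methoxy group; C6 bears chlorine and the aldehyde group; C5 is a methylene end. The diene is held s-cis by its own ring, and the approach treated in the calculation is endo; the product is `CO[C@]12C=C[C@H](C1)C[C@@]2(Cl)C=O`.

How high is the barrier of this single saddle point? From which starting point is it counted, and what does each level of theory return for the same geometries? A convention is needed before any value is quoted: energies are given in electronic energy at ωB97M-V/def2-TZVP//B3LYP-D3(BJ)/def2-SVP in the gas phase, unless something else is named, and a barrier is counted from the separated molecules. Within that convention the calculation gives a 7.2 kcal/mol barrier in electronic energy above the separated molecules at ωB97M-V/def2-TZVP//B3LYP-D3(BJ)/def2-SVP in the gas phase.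

Is there a second starting point for the count? The same saddle point can also be quoted with a 13.3 kcal/mol barrier in electronic energy above the complex of the two partners at ωB97M-V/def2-TZVP//B3LYP-D3(BJ)/def2-SVP in the gas phase. How far apart do the two zeros lie at the level of the geometry itself? There, counted from the complex of the two partners the barrier in electronic energy at B3LYP-D3(BJ)/def2-SVP in the gas phase is 9.2 kcal/mol higher than counted from the separated molecules. The depth of the complex is no sharp number here: in a double-zeta basis close partners borrow each other's basis functions, and that lowers both the complex and the transition state by a few kcal/mol against the separated molecules.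

The remaining variable is the level applied to fixed geometries. Set side by side, the barrier in electronic energy above the separated molecules in the gas phase, always with the saddle point and the minima on both sides as optimised at B3LYP-D3(BJ)/def2-SVP, comes to -0.3 kcal/mol at B3LYP-D3(BJ)/def2-SVP, 3.0 kcal/mol at M06-2X/6-31G(d), 1.1 kcal/mol at PBE0-D3(BJ)/def2-TZVP and 7.2 kcal/mol at ωB97M-V/def2-TZVP. Against the geometry's own level, going from B3LYP-D3(BJ)/def2-SVP to M06-2X/6-31G(d)//B3LYP-D3(BJ)/def2-SVP, in electronic energy in the gas phase, raises the barrier, counted from the separated molecules, by 3.3 kcal/mol. Likewise, going from B3LYP-D3(BJ)/def2-SVP to PBE0-D3(BJ)/def2-TZVP//B3LYP-D3(BJ)/def2-SVP, in electronic energy in the gas phase, raises the barrier, counted from the separated molecules, by 1.3 kcal/mol.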